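Question: for the shift of the methyl group from oxygen to nitrogen in `[H]/[N:2]=[C:7](\CCN)[O:4][CH3:3]`, how does the barrier of this one saddle point differ among the levels of theory applied to it?

The bonds come first. C3-N2 forms and C3-O4 breaks: the methyl carbon C3 leaves the oxygen O4 and ends on the nitrogen N2. Both O4 and N2 are bonded to the same carbon, C7, which also carries the aminoethyl chain. In the drawn structures C7-O4 rises to a double bond and N2-C7 drops to a single bond, so the methyl imidate `[H]/[N:2]=[C:7](\CCN)[O:4][CH3:3]` becomes the amide `NCC[C:7]([NH:2][CH3:3])=[O:4]`. The hydrogen on N2 stays where it is, and the chain with its terminal amino group takes no part. At the saddle point the reacting atoms C3, N2, C7 and O4 form a ring of four atoms, with the methyl carbon held between the atom it leaves and the atom it joins.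

The saddle point and the minima on both sides of it were optimised at B3LYP-D3(BJ)/def2-SVP in the gas phase; every other level is a single point on those structures. Two things are open. By how much does the barrier differ when each of the other levels takes the place of the geometry's own? And what are the barriers themselves?

A convention is needed for the energies: what follows is electronic energy at B3LYP-D3(BJ)/def2-SVP in the gas phase wherever nothing else is named, with each barrier counted from the minimum at the reactant end of the path.

The shifts are taken one level at a time, beginning with the level that keeps the basis set of the optimisation. For this saddle point, in electronic energy in the gas phase, the change from B3LYP-D3(BJ)/def2-SVP to B3LYP/def2-SVP//B3LYP-D3(BJ)/def2-SVP moves the barrier, counted from the minimum at the reactant end of the path, by 0.5 kcal/mol, which counts as about the same. Next is the first of the two levels with the other basis set: in electronic energy in the gas phase, the change from B3LYP-D3(BJ)/def2-SVP to M06-2X/def2-TZVP//B3LYP-D3(BJ)/def2-SVP raises the barrier, counted from the minimum at the reactant end of the path, by 7.2 kcal/mol. For the remaining level, in electronic energy in the gas phase, the change from B3LYP-D3(BJ)/def2-SVP to ωB97M-V/def2-TZVP//B3LYP-D3(BJ)/def2-SVP raises the barrier, counted from the minimum at the reactant end of the path, by 2.6 kcal/mol.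

Now the barriers, in the same order of levels. At the geometry's own level the methyl shift has a barrier of 55.8 kcal/mol in electronic energy above the minimum at the reactant end of the path at B3LYP-D3(BJ)/def2-SVP in the gas phase. The single point with the same basis set yields a barrier of 56.3 kcal/mol in electronic energy above the minimum at the reactant end of the path at B3LYP/def2-SVP//B3LYP-D3(BJ)/def2-SVP in the gas phase. Then comes a barrier of 63.0 kcal/mol in electronic energy above the minimum at the reactant end of the path at M06-2X/def2-TZVP//B3LYP-D3(BJ)/def2-SVP in the gas phase. The fourth value computed is a barrier of 58.4 kcal/mol in electronic energy above the minimum at the reactant end of the path at ωB97M-V/def2-TZVP//B3LYP-D3(BJ)/def2-SVP in the gas phase.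

How do the two ends of the path stand to each other in energy? The step from imidate to amide has a -21.2 kcal/mol reaction energy in electronic energy between the minima at the two ends of the path at B3LYP-D3(BJ)/def2-SVP in the gas phase. Beside it stands a -21.0 kcal/mol reaction energy in electronic energy between the minima at the two ends of the path at B3LYP/def2-SVP//B3LYP-D3(BJ)/def2-SVP in the gas phase. The third level returns a -17.9 kcal/mol reaction energy in electronic energy between the minima at the two ends of the path at M06-2X/def2-TZVP//B3LYP-D3(BJ)/def2-SVP in the gas phase. The fourth comes to a -19.0 kcal/mol reaction energy in electronic energy between the minima at the two ends of the path at ωB97M-V/def2-TZVP//B3LYP-D3(BJ)/def2-SVP in the gas phase.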